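Read from the drawing, the reacting atoms of `O=[N+]([O-])c1ccc(-c2ccc[c:8](-[c:6]3[n:7][o:5][c:9](=O)[o:3]3)c2)cc1>>O=[C:9]=[O:5].O=[N+]([O-])c1ccc(-c2ccc[c:8]([N:7]=[C:6]=[O:3])c2)cc1`, apart from C8, sit in one ring that runs from C6 through N7, O5, C9 and O3 back to C6. C9 carries an exocyclic carbonyl oxygen, and C6 carries the aryl ring through C8; a nitrophenyl group stands on that ring, meta to C8. In the drawing, C8-N7 forms, and C8-C6, N7-O5 and C9-O3 break. Then C9 and O5 leave as carbon dioxide, and C6, N7 and O3 remain on C8 as the isocyanate.

As drawn, from left to right, this step is a loss of carbon dioxide from a dioxazolone to an isocyanate (the Lossen type).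

The forecaster reasoned that the barrier would be set mainly by breaking the weak nitrogen-oxygen bond and loosening the carbon-carbon bond to the migrating aryl group. It reasoned that the aryl ring should help by donating pi density toward nitrogen, and that the distant nitro group should make the ring slightly less willing to migrate. The forecaster expected the products to lie beneath the reactant, since weak ring bonds would be traded for the strong double bonds of carbon dioxide and the isocyanate.

How high the step climbs is the next question. Barriers are counted from the reactant at its lowest located minimum; unless something else is named they are given in electronic energy, in the gas phase, at ωB97M-V/def2-TZVP//B3LYP-D3(BJ)/def2-SVP. The calculation gives the step a barrier in electronic energy above the reactant at its lowest located minimum at ωB97M-V/def2-TZVP//B3LYP-D3(BJ)/def2-SVP in the gas phase that comes to 44.9 kcal/mol. The blind forecast of 33.0 kcal/mol for the barrier in electronic energy above the reactant at its lowest located minimum at ωB97M-V/def2-TZVP//B3LYP-D3(BJ)/def2-SVP in the gas phase lies 11.9 kcal/mol under the calculated value.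

This figure is bare electronic energy. With zero-point energy included, the step has a barrier in electronic energy with zero-point energy above the reactant at its lowest located minimum at ωB97M-V/def2-TZVP//B3LYP-D3(BJ)/def2-SVP in the gas phase that comes to 41.6 kcal/mol. The enthalpy scale carries a barrier in enthalpy above the reactant at its lowest located minimum at ωB97M-V/def2-TZVP//B3LYP-D3(BJ)/def2-SVP in the gas phase that comes to 42.4 kcal/mol. Harmonic free energy yields a barrier in free energy (harmonic, 1 atm) above the reactant at its lowest located minimum at ωB97M-V/def2-TZVP//B3LYP-D3(BJ)/def2-SVP in the gas phase that comes to 40.3 kcal/mol, and the low modes after Grimme yield a barrier in free energy (low modes after Grimme, 1 atm) above the reactant at its lowest located minimum at ωB97M-V/def2-TZVP//B3LYP-D3(BJ)/def2-SVP in the gas phase that comes to 40.7 kcal/mol. The standard state of the free energy of a dissolved species is the reference concentration at which that species is counted. On the molar standard state, the harmonic treatment yields a barrier in free energy (harmonic, 1 M) above the reactant at its lowest located minimum at ωB97M-V/def2-TZVP//B3LYP-D3(BJ)/def2-SVP in the gas phase that comes to 40.3 kcal/mol, and the Grimme treatment yields a barrier in free energy (low modes after Grimme, 1 M) above the reactant at its lowest located minimum at ωB97M-V/def2-TZVP//B3LYP-D3(BJ)/def2-SVP in the gas phase that comes to 40.7 kcal/mol.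

The method is the next thing to vary. On the geometries optimised at B3LYP-D3(BJ)/def2-SVP, the saddle point's and those of the minima on both sides, the barrier in electronic energy above the reactant at its lowest located minimum in the gas phase comes to 42.3 kcal/mol at B3LYP-D3(BJ)/def2-SVP, 49.8 kcal/mol at PBE0-D3(BJ)/def2-SVP, 47.1 kcal/mol at PBE0-D3(BJ)/def2-TZVP, 45.8 kcal/mol at ωB97X-D/def2-TZVP and 44.9 kcal/mol at ωB97M-V/def2-TZVP. The differences can be taken one by one. Set against B3LYP-D3(BJ)/def2-SVP, PBE0-D3(BJ)/def2-SVP//B3LYP-D3(BJ)/def2-SVP raises the barrier, counted from the reactant at its lowest located minimum, by 7.6 kcal/mol, both in electronic energy in the gas phase. Set against B3LYP-D3(BJ)/def2-SVP, PBE0-D3(BJ)/def2-TZVP//B3LYP-D3(BJ)/def2-SVP raises the barrier, counted from the reactant at its lowest located minimum, by 4.9 kcal/mol, both in electronic energy in the gas phase. Set against B3LYP-D3(BJ)/def2-SVP, ωB97X-D/def2-TZVP//B3LYP-D3(BJ)/def2-SVP raises the barrier, counted from the reactant at its lowest located minimum, by 3.5 kcal/mol, both in electronic energy in the gas phase.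

Continuum models of two solvents come last. Going from the gas phase to a conductor-like polarizable continuum model of acetonitrile at B3LYP-D3(BJ)/def2-SVP, in electronic energy, moves the barrier, counted from the reactant at its lowest located minimum, by 0.3 kcal/mol, which counts as about the same, and going from the gas phase to the SMD (solvation model based on density) continuum model of acetonitrile at B3LYP-D3(BJ)/def2-SVP, in electronic energy, moves the barrier, counted from the reactant at its lowest located minimum, by 0.5 kcal/mol, which counts as about the same. Going from the gas phase to a conductor-like polarizable continuum model of toluene at B3LYP-D3(BJ)/def2-SVP, in electronic energy, moves the barrier, counted from the reactant at its lowest located minimum, by 0.2 kcal/mol, which counts as about the same, and going from the gas phase to the SMD (solvation model based on density) continuum model of toluene at B3LYP-D3(BJ)/def2-SVP, in electronic energy, moves the barrier, counted from the reactant at its lowest located minimum, by 0.1 kcal/mol, which counts as about the same.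

The step leads on to its products. The path has a -46.4 kcal/mol reaction energy in electronic energy between the minima at the two ends of the path at B3LYP-D3(BJ)/def2-SVP in the gas phase. It also has a -41.3 kcal/mol reaction energy in electronic energy between the minima at the two ends of the path at ωB97M-V/def2-TZVP//B3LYP-D3(BJ)/def2-SVP in the gas phase. The separated products give a -38.4 kcal/mol reaction energy in electronic energy between the separate, relaxed molecules of the two sides at ωB97M-V/def2-TZVP//B3LYP-D3(BJ)/def2-SVP in the gas phase. On the reaction energy, the blind forecast of -55.0 kcal/mol for the reaction energy in electronic energy between the separate, relaxed molecules of the two sides at ωB97M-V/def2-TZVP//B3LYP-D3(BJ)/def2-SVP in the gas phase lies 16.6 kcal/mol under the calculated value.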